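`C[Si](C)(C)[N:6]=[N+:4]=[N-:9].Br[C:8]#[CH:3]>>C[Si](C)(C)[n:6]1[n:4][n:9][c:8](Br)[cH:3]1`

`C[Si](C)(C)[N:6]=[N+:4]=[N-:9].CC[C:8]#[CH:3]>>CC[c:8]1[n:9][n:4][n:6]([Si](C)(C)C)[cH:3]1`

The pair shown is made of two reactions of a single class: from left to right as drawn, a 1,3-dipolar cycloaddition of an azide to an alkyne each time.

One thing separates the two drawings: the bromo member carries a bromine atom on C8, and the ethyl member carries an ethyl group there. On the left-hand side of each reaction stand two separate molecules: trimethylsilyl azide, a chain of N6, N4 and N9 with the silicon on N6, and a terminal alkyne, with C3 triple-bonded to C8 and a hydrogen on C3. On the right-hand side stands a single molecule built on a five-membered ring of N6, N4, N9, C8 and C3. For both members the right-hand side has two bonds that the left-hand side lacks: N6-C3 forms and N9-C8 forms, and these close the ring. Gone from the left-hand side are the triple bond between C3 and C8 and the double bonds N6-N4 and N4-N9; each of these atom pairs stays joined, now by a ring bond. The changed group sits directly on C8, an atom whose bonds change, on both sides: on the left on a triple-bonded carbon, on the right on the ring carbon that carries the new bond to N9.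

Reaction energies are ranked with their signs, the more negative being the lower, and not ranked at 1.0 kcal/mol or less apart; structures are not part of the comparison: reactants and products are those of B3LYP-D3(BJ)/def2-SVP, and so are the harmonic frequencies; the reaction energies compared come from the single level B3LYP-D3(BJ)/def2-SVP, for the gas phase; a reaction energy is, for both members, the difference between the separate, relaxed molecules of the two sides, left-hand side subtracted from right-hand side; in the zero-point-corrected energy each molecule's electronic energy is raised by the zero-point energy of its harmonic vibrations.

The bromo member has a reaction energy of -70.9 kcal/mol in electronic energy, the ethyl member one of -66.8 kcal/mol; the difference comes to 4.1 kcal/mol, and the lower value belongs to the bromo member.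

In the zero-point-corrected energy the reaction energy of the bromo member is -66.7 kcal/mol and that of the ethyl member -62.3 kcal/mol: the bromo member is lower in reaction energy by 4.4 kcal/mol.

Run the ethyl member's reaction forwards and the bromo member's backwards, on paper: the energy of that exchange is the ethyl member's reaction energy less the bromo member's.

As the kind of energy changes, the bromo member's reaction energy shifts by +4.2 kcal/mol, the ethyl member's by +4.5 kcal/mol; the difference reads +4.1 kcal/mol in electronic energy and +4.4 kcal/mol in the zero-point-corrected energy and so changes by 0.3 kcal/mol.

Within the class (420 counted pairs from 327 reactions), a pair's difference changes by a median of 0.1 kcal/mol, against 5.0 kcal/mol for a reaction energy alone, both as sizes; in eight pairs out of ten the change is 0.3 kcal/mol or less; 264 pairs can be ranked in electronic energy, and in the zero-point-corrected energy the ranking is unchanged in 255, reversed in none and lost, as too close, in 9; this pair is part of that count.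

Looking ahead to the next pair of this class, the difference in the zero-point-corrected energy can be put equal to the one in electronic energy, a rule that is off by 0.3 kcal/mol or less eight times out of ten; of the 264 ranked pairs the ranking survives in 255; the 0.1 kcal/mol of a difference compares with 5.0 kcal/mol for a reaction energy on its own: at least double; whether the harmonic treatment is right in itself, these counts do not say.

This pair: a change of 0.3 kcal/mol in the difference, within the 0.3 kcal/mol that covers eight pairs in ten; the ranking is the same both times: the bromo member lies lower in electronic energy and in the zero-point-corrected energy.

How often such an estimate holds was counted on some computed cases of the class; for further cases it may hold less often.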